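Bonds to make, read from the labels of `C/[N:2]=[N+:8](\C)[N-:3]C(=O)C(F)(F)F.C[C:9](CC#N)=[CH2:7]>>C[N:2]1[N:8](C)[N:3](C(=O)C(F)(F)F)[C@@:9](C)(CC#N)[CH2:7]1`: N2-C7 and N3-C9. N2-N8 and C7-C9, double as drawn, each drop to a single bond. The step drawn here, read from left to right, is a 1,3-dipolar cycloaddition of an azimine to an alkene.

Now the partners, atom by atom. The azimine `C/[N:2]=[N+:8](\C)[N-:3]C(=O)C(F)(F)F` is an open chain of three nitrogens, with N8 in the middle and N2 and N3 at the ends. N2 carries a methyl group. N8 carries the second methyl group and the formal plus charge. N3 carries the formal minus charge and a trifluoroacetyl group, attached through its carbonyl carbon. The alkene `C[C:9](CC#N)=[CH2:7]` has two unlike ends. C7 is a methylene end with two hydrogens and no other substituent. C9 has no hydrogen: it carries a methyl group and a cyanomethyl group, whose methylene links C9 to the cyano group. Note the pairing: the nitrogen with the methyl group goes to the methylene end, and the nitrogen with the acyl group goes to the carbon with two substituents. The product `C[N:2]1[N:8](C)[N:3](C(=O)C(F)(F)F)[C@@:9](C)(CC#N)[CH2:7]1` has a five-membered ring made of N2, N8, N3, C9 and C7, and the drawing shows no formal charges on it. Each ring nitrogen now has three single bonds. C9 has four different substituents, N3, C7, the methyl group and the cyanomethyl group, and it is drawn with a defined configuration.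

Every barrier is taken from the separated molecules; the barriers told here are electronic energies, all at B3LYP-D3(BJ)/def2-SVP; no structure was relaxed in a solvent model: each such model acts on the gas-phase geometries as they are. This step's barrier is 3.5 kcal/mol in the gas phase and 11.6 kcal/mol in a conductor-like polarizable continuum model of acetonitrile: the change of medium shifts the barrier by +8.1 kcal/mol. Looking at all 203 counted steps of this class, the barrier shifts by a median of +4.1 kcal/mol, in eight of ten steps by +1.7 kcal/mol to +6.3 kcal/mol; this step, itself counted, lies above that span. Where a further step of this class comes in, add 4.1 kcal/mol to its barrier in the gas phase to estimate the one in the conductor-like model of acetonitrile; that estimate has a margin of 2.4 kcal/mol (so far does the span reach from its median); the margin is as wide as the shift scatters in the class and says nothing of a model's accuracy; with 2.4 kcal/mol of margin on 4.1 kcal/mol, eight cases of ten share the sign of the shift, while its size runs from +1.7 kcal/mol to +6.3 kcal/mol. On the present step 3.5 kcal/mol plus 4.1 kcal/mol comes out at 7.6 kcal/mol, and the calculation in the conductor-like model of acetonitrile has 11.6 kcal/mol, a distance of 4.0 kcal/mol, outside the margin; with nothing added the gap would be 8.1 kcal/mol. This step's gas-phase barrier is better taken from ωB97M-V/def2-TZVP, which on the same geometries gives 13.2 kcal/mol.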